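In `CC[CH2:7][C:8](=[O:6])[N-:2][N+:4](C)(C)C>>CC[CH2:7][N:2]=[C:8]=[O:6].C[N:4](C)C` the bonds to be made and broken are these three: C7-N2, C7-C8 and N2-N4. As drawn, from left to right, this step is a Curtius-type rearrangement of an N-acyl aminimide, the carbon group passing from the acyl carbon to nitrogen as the tertiary amine leaves. The reactant, `CC[CH2:7][C:8](=[O:6])[N-:2][N+:4](C)(C)C`, is neutral overall and holds two formal charges on neighbouring atoms: N2 is the negative end and bears no hydrogen, while N4 is the positive end and bears three methyl groups. C8 is a carbonyl carbon, double-bonded to O6 and joined to N2 on one side and C7 on the other. C7 is a methylene carbon that carries an ethyl group. The N2-N4 bond breaks, and N4 leaves with its three methyl groups as uncharged trimethylamine, `CN(C)C`. In the same step C7-C8 breaks and C7-N2 forms. C8-N2 rises to a double bond. The second product is propyl isocyanate, `CC[CH2:7][N:2]=[C:8]=[O:6]`, an uncharged molecule in which N2 carries the propyl group and C8 stands between N2 and O6, doubly bonded to each. One level serves throughout, B3LYP-D3(BJ)/def2-SVP, and the energies are electronic; the zero of every barrier is the reactant at its lowest located minimum; the geometries are those optimised in the gas phase, and a solvent model enters by single-point energies on them. For this step a barrier of 38.8 kcal/mol in a conductor-like polarizable continuum model of acetonitrile stands beside one of 38.5 kcal/mol in the SMD (solvation model based on density) continuum model of acetonitrile: the change of model shifts the barrier by -0.3 kcal/mol. Across the 33 steps counted in this class, the median of the shifts is -0.3 kcal/mol, and -0.4 kcal/mol to -0.1 kcal/mol is the span of eight in ten; this step is one of the counted; it lies within that span. With a further step of the class in view, the class's rule gives that step's barrier in the SMD model of acetonitrile as the one in the conductor-like model of acetonitrile less 0.3 kcal/mol; the margin on that is 0.2 kcal/mol, the span's greatest distance from the median; no error of a continuum model is in that margin, only the spread of the shift; more than half of the median shift is margin here (0.2 kcal/mol of 0.3 kcal/mol): the direction carries to a further step, the size much less so. Put to this step, the rule gives 38.8 kcal/mol less 0.3 kcal/mol, or 38.5 kcal/mol: to the tenth the barrier computed in the SMD model of acetonitrile; without the 0.3 kcal/mol of the rule the gap is 0.3 kcal/mol.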